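`CCOC(=O)/[CH:2]=[CH:8]/[CH2:5][N:3]=[N+:4]=[N-:9]`

N9-C2 and N3-C5 are the two bonds to settle: which is made and which is broken in `CCOC(=O)/[CH:2]=[CH:8]/[CH2:5][N:3]=[N+:4]=[N-:9]>>CCOC(=O)[C@H:2]([CH:8]=[CH2:5])[N:9]=[N+:4]=[N-:3]`? The step drawn here, read from left to right, is a [3,3]-sigmatropic shift of an allylic azide (Winstein rearrangement).

What is the molecule on the left? It is an ethyl ester whose chain runs from the carbonyl carbon to C2, C8 and C5. C2 and C8 share a double bond, drawn trans, with the ester group on C2 and C5 on C8. Each of these two alkene carbons carries one hydrogen. C5 is a methylene carbon and holds the azide group through N3. The azide chain runs N3, N4, N9, with the formal positive charge on N4 and the formal negative charge on N9.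

What is the molecule on the right? It is an ethyl ester too, and C2 is now a stereocentre, drawn with one configuration. C2 bears a hydrogen, the ester group, C8 and N9. C8 and C5 make up a vinyl group, with C5 as its methylene end. The azide chain runs N9, N4, N3, and the formal negative charge stands on N3.

Which bonds differ between the two sides? N9-C2 forms at the carbon that carries the ester group, and N3-C5 breaks at the methylene carbon. C8-C2 drops to a single bond, and C5-C8 rises to a double bond.

Both levels are run on one set of geometries, from B3LYP-D3(BJ)/def2-SVP; the comparison is of electronic energies in the gas phase; a reaction energy is the difference between the reactant and the product, each at its lowest located minimum. This step's reaction energy is 4.8 kcal/mol at B3LYP-D3(BJ)/def2-SVP and 3.7 kcal/mol at ωB97M-V/def2-TZVP; the shift is -1.1 kcal/mol. Over 108 counted steps of this class, the shift has its median at -1.6 kcal/mol; -2.5 kcal/mol to -0.5 kcal/mol holds eight of ten; among those counted, this step lies inside that span. With a further step of this class in hand, the reaction energy at ωB97M-V/def2-TZVP is estimated as the one at B3LYP-D3(BJ)/def2-SVP less 1.6 kcal/mol, with a margin of 1.1 kcal/mol, that span's farthest reach from its median; it is the shift's spread that the margin measures: how near either level comes to the true value is another matter. Applied to this step, the rule turns 4.8 kcal/mol into 3.2 kcal/mol (less 1.6 kcal/mol); the value computed at ωB97M-V/def2-TZVP is 3.7 kcal/mol; the two values lie 0.5 kcal/mol apart, inside the margin.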